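The groups on and next to the reacting atoms can be read straight off the drawing: `CC(=O)N[C@@H]1C[C@H:5]2[CH:3]=[CH:4][C@@H:7]1[C:1](=O)[O:2]2>>O=[C:1]=[O:2].CC(=O)N[C@@H]1C[CH:5]=[CH:3][CH:4]=[CH:7]1`. As drawn, from left to right, this step is a retro-Diels-Alder loss of carbon dioxide from the bicyclic adduct of a 2-pyrone and an alkene. In the reactant, C7 and C5 are the two bridgeheads, each with one hydrogen. C7 carries the carbonyl carbon C1, and its other neighbours are C4 and the ring carbon bearing the acetamide nitrogen. C5 carries the ester oxygen O2, and its other neighbours are C3 and the ring methylene, which links it to that nitrogen-bearing carbon. The reactant's one ring double bond joins C3 and C4, and the bridge through C1 and O2 is a cyclic ester with its carbonyl oxygen on C1. Two bonds break: C7-C1 and C5-O2. O2-C1 rises to a double bond, which gives carbon dioxide. C7-C4 and C3-C5 each rise to a double bond, and C4-C3 drops to a single bond. The product beside carbon dioxide is a six-membered carbon ring holding a diene. All barriers rest on electronic energies from B3LYP-D3(BJ)/def2-SVP; as its zero a barrier has the reactant at its lowest located minimum; the geometries are those optimised in the gas phase, and a solvent model enters by single-point energies on them. This step's barrier is 29.1 kcal/mol in a conductor-like polarizable continuum model of acetonitrile and 29.5 kcal/mol in the SMD (solvation model based on density) continuum model of acetonitrile, a shift of +0.4 kcal/mol with the change of model. Looking at all 400 counted steps of this class, the median shift of the barrier is +0.3 kcal/mol; eight of ten lie between +0.1 kcal/mol and +0.4 kcal/mol; this step, itself counted, lies at the upper edge of that span. Turning to a further step of this class, the barrier in the conductor-like model of acetonitrile plus 0.3 kcal/mol serves as the estimate of the one in the SMD model of acetonitrile, in most cases within 0.2 kcal/mol (so far does the span reach from its median); no error of a continuum model is in that margin, only the spread of the shift; the margin of this class is larger than half of its median shift (0.2 kcal/mol against 0.3 kcal/mol): in eight of ten counted steps the barrier shifts the same way, by +0.1 kcal/mol at one end and +0.4 kcal/mol at the other. Taking this step as the case, 29.1 kcal/mol plus 0.3 kcal/mol is 29.4 kcal/mol, while the SMD model of acetonitrile gives 29.5 kcal/mol, and that leaves 0.1 kcal/mol, inside the margin; the barrier in the conductor-like model of acetonitrile, left as it is, lies 0.4 kcal/mol from the value computed in the SMD model of acetonitrile.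

How often such an estimate holds was counted on some computed cases of the class; for further cases it may hold less often.

On the same geometries the more reliable ωB97M-V/def2-TZVP puts this step's gas-phase barrier 7.0 kcal/mol higher than B3LYP-D3(BJ)/def2-SVP does.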